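What happens to the atoms in `COC(=O)[C:6](=[CH2:4])/[CH:1]=[CH:3]/COC/[CH:8]=[CH:2]/C>>COC(=O)[C:6]1=[CH:1][C@@H:3]2COC[C@H:8]2[C@H:2](C)[CH2:4]1`, and how high is the barrier of this step?

The step drawn here, read from left to right, is an intramolecular Diels-Alder reaction.

Two bonds have to be made: C4-C2 and C3-C8. Three double bonds give way to make room for them: C4-C6, C1-C3 and C2-C8 each drop to a single bond. C6-C1, a single bond in the reactant, rises to a double bond.

Now look at where these atoms sit in the reactant, which is one open chain. Its diene runs through C4, C6, C1 and C3. C4 is a terminal methylene carbon, C6 carries the methyl ester group, and C1 bears one hydrogen. C3 bears one hydrogen and the tether, which runs through a methylene group, an ether oxygen and a second methylene group to C8. C8 bears one hydrogen and is doubly bonded to C2, and C2 bears one hydrogen and a methyl group. The tether joins the diene to the other reacting double bond, so both partners of this reaction belong to one molecule.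

The product holds two new rings, and they share the C3-C8 bond. One is a six-membered carbon ring of C6, C1, C3, C8, C2 and C4, with its one double bond between C6 and C1, and the methyl ester group on C6. The other is a five-membered ring, closed by the tether and containing the oxygen. C3, C8 and C2 are now stereocentres, and C2 bears the methyl group.

Both barriers are electronic energies in the gas phase, counted from the reactant at its lowest located minimum, on geometries from B3LYP-D3(BJ)/def2-SVP.

The barrier of this step: 28.7 kcal/mol at B3LYP/def2-SVP; 20.8 kcal/mol at B3LYP-D3(BJ)/def2-SVP; the move, -7.9 kcal/mol.

In its class, 329 steps computed alike, the same change comes to -7.3 kcal/mol in the median and to between -9.0 kcal/mol and -4.6 kcal/mol in eight of ten: this step lies inside that span.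

Add the class's median to a barrier at B3LYP/def2-SVP: in eight of ten or more of these steps the sum lay within 2.7 kcal/mol of the barrier at B3LYP-D3(BJ)/def2-SVP; on a next step of the class allow for as much.

On this step itself 28.7 kcal/mol with the median added gives 21.4 kcal/mol, 0.6 kcal/mol from the 20.8 kcal/mol at B3LYP-D3(BJ)/def2-SVP: within that allowance.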